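`COC[C:6](COC)=[S+:7][O-:5].FC(F)(F)[C:3]#[C:2]C(F)(F)F`

Start with the ring of atoms in which the bonds change: C6, S7, O5, C2 and C3, five atoms, closed into a ring of reacting atoms at the saddle point. The whole step as drawn, left to right: `COC[C:6](COC)=[S+:7][O-:5].FC(F)(F)[C:3]#[C:2]C(F)(F)F>>COC[C:6]1(COC)[S:7][O:5][C:2](C(F)(F)F)=[C:3]1C(F)(F)F`. As drawn, from left to right, this step is a 1,3-dipolar cycloaddition of a sulfine (a thiocarbonyl oxide) to an alkyne.

Take the sulfine. Its reacting unit is a chain of three atoms, C6, S7 and O5. C6 is drawn double-bonded to S7, S7 has a formal plus charge, and O5 has a formal minus charge and no other neighbour. S7 and O5 carry no substituents. C6 carries two identical methoxymethyl groups: in each one a methylene is joined to C6, the ether oxygen stands next to that methylene, and a methyl closes the group on the other side of the oxygen.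

Now the alkyne. C2 and C3 are joined by the triple bond, and each of them carries one trifluoromethyl group and nothing else. Swapping C2 and C3 gives the same structure, so the two ways of joining the partners lead to one and the same product.

What has to change, reading across the arrow: two bonds form, C6-C3 and O5-C2. Each joins one partner to the other, one at each end of the chain of three atoms. C6-C3 links the carbon with the two methoxymethyl groups to a carbon with a trifluoromethyl group, and O5-C2 links the bare oxygen to the other such carbon. No bond breaks as drawn. C6-S7 drops to a single bond. C3-C2 is drawn triple on the left and double on the right. S7-O5 is drawn single on both sides, and the formal charges on S7 and O5 are gone in the product.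

The product has one ring as drawn, of five atoms: one sulfur, one oxygen and three carbons. Going round it: C6, S7, O5, C2, C3 and back to C6. C6 ends with four single bonds, to S7, C3 and the two methylene carbons. C2 holds O5, its trifluoromethyl group and the double bond to C3. C3 holds C6, its trifluoromethyl group and that same double bond.

Energies are electronic, at B3LYP-D3(BJ)/def2-SVP in the gas phase, counted from the complex of the two partners; how far a bond has come means the share made of its change in Wiberg bond order between the path's two ends. This step's barrier is 11.4 kcal/mol and its reaction energy -61.8 kcal/mol. The saddle point has C6-C3 at 2.45 Å (bond order 0.23) and O5-C2 at 1.99 Å (bond order 0.35). There the two forming bonds have come 26% of their way on the mean; in its class, 405 steps computed alike, the median is 30% and eight of ten lie between 28% and 31%: this step lies under the lower end of that span. These steps split at their median reaction energy, -57.5 kcal/mol: the more downhill half has its saddle points at a median of 29%, the other half at 30%: within a point of each other: in this class the two halves do not part; this step is of the more downhill half. Beside two other classes computed alike, from the most downhill on, each with its median reaction energy and the median of how far the bonds have come at its saddle points: this step's class, 405 steps: -57.5 kcal/mol, 30%; a rearrangement of an isocyanide to a nitrile, 195 steps: -19.3 kcal/mol, 61%; a Chugaev elimination, 42 steps: +2.6 kcal/mol, 45%. On a next step of this step's class allow for 2 points to either side of the class's median: eight of ten or more of its steps lie within that. Oxidised sulfur needs a larger basis than def2-SVP. On the same geometries the more reliable ωB97M-V/def2-TZVP gives this step a barrier of 18.0 kcal/mol and a reaction energy of -53.2 kcal/mol. At ωB97M-V/def2-TZVP the median reaction energy for this step's class would be about -50 kcal/mol in place of -57.5 kcal/mol.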